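Read the groups off the drawing: `COC[C-:5]([N+:8]#[C:3]C)[CH:4]=[C:2](C)[CH3:10]>>COC[C:5](/[N:8]=[CH:3]/C)=[CH:4]/[C:2](C)=[CH2:10]`. On the left, C5 carries the methoxymethyl group and the formal negative charge, and it is joined to N8, which carries the formal positive charge, and to the vinyl carbon C4. C3 carries a methyl group and no hydrogen. At the end of the vinyl group, C2 carries two methyl groups, and one of them, C10, holds H10. On the right, the former H10 is bonded to C3, C10 is a methylene end on C2, and C4 is doubly bonded to C5.

As drawn, from left to right, this step is a [1,6] shift of hydrogen from a methyl group, cis to the dipole on the far carbon of the vinyl group, to the nitrile carbon of a C-vinyl nitrile ylide, giving a 2-azatriene.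

So H10-C10 breaks and H10-C3 forms. C10-C2 rises to a double bond, C4-C5 rises to a double bond, C2-C4 drops to a single bond, and C3-N8 drops from a triple to a double bond.

A chemist planning around this step has three plain questions. How high is the barrier to moving H10 across? How much energy does the step release? And how much do those two numbers differ from one level of theory to another?

The saddle point and the minima on both sides were optimised at B3LYP-D3(BJ)/def2-SVP, and every other level used here is a single point on those geometries. Here the level is B3LYP-D3(BJ)/def2-SVP in the gas phase, energies are told in electronic energy and a barrier is measured from the reactant at its lowest located minimum, save where something else is named. The step has a barrier that comes to 12.2 kcal/mol above the reactant at its lowest located minimum, in electronic energy at B3LYP-D3(BJ)/def2-SVP in the gas phase. For the overall change, the calculation finds a reaction energy that comes to -20.5 kcal/mol between the reactant and the product, each at its lowest located minimum, in electronic energy at B3LYP-D3(BJ)/def2-SVP in the gas phase.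

Now change the basis set alone and leave the rest of the recipe in place. The step then has a barrier that comes to 12.9 kcal/mol above the reactant at its lowest located minimum, in electronic energy at B3LYP-D3(BJ)/def2-TZVP//B3LYP-D3(BJ)/def2-SVP in the gas phase. Beside it stands a reaction energy that comes to -21.3 kcal/mol between the reactant and the product, each at its lowest located minimum, in electronic energy at B3LYP-D3(BJ)/def2-TZVP//B3LYP-D3(BJ)/def2-SVP in the gas phase. From B3LYP-D3(BJ)/def2-SVP to B3LYP-D3(BJ)/def2-TZVP//B3LYP-D3(BJ)/def2-SVP the barrier, counted from the reactant at its lowest located minimum, moves by 0.7 kcal/mol: the two values count as about the same; both barriers are in electronic energy in the gas phase.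

Go back to the original basis set and change the functional. This single point gives a barrier that comes to 10.4 kcal/mol above the reactant at its lowest located minimum, in electronic energy at PBE0-D3(BJ)/def2-SVP//B3LYP-D3(BJ)/def2-SVP in the gas phase. The overall change comes with a reaction energy that comes to -20.4 kcal/mol between the reactant and the product, each at its lowest located minimum, in electronic energy at PBE0-D3(BJ)/def2-SVP//B3LYP-D3(BJ)/def2-SVP in the gas phase. From B3LYP-D3(BJ)/def2-SVP to PBE0-D3(BJ)/def2-SVP//B3LYP-D3(BJ)/def2-SVP the barrier, counted from the reactant at its lowest located minimum, falls by 1.8 kcal/mol; both barriers are in electronic energy in the gas phase.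

The next recipe changes both the functional and the basis set. Its single point gives a barrier that comes to 14.0 kcal/mol above the reactant at its lowest located minimum, in electronic energy at M06-2X/6-31G(d)//B3LYP-D3(BJ)/def2-SVP in the gas phase. Beside it stands a reaction energy that comes to -24.5 kcal/mol between the reactant and the product, each at its lowest located minimum, in electronic energy at M06-2X/6-31G(d)//B3LYP-D3(BJ)/def2-SVP in the gas phase. From B3LYP-D3(BJ)/def2-SVP to M06-2X/6-31G(d)//B3LYP-D3(BJ)/def2-SVP the barrier, counted from the reactant at its lowest located minimum, rises by 1.8 kcal/mol; both barriers are in electronic energy in the gas phase.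

One more functional remains, and it comes with two basis sets. With the first of them, the step has a barrier that comes to 13.0 kcal/mol above the reactant at its lowest located minimum, in electronic energy at ωB97X-D/6-311+G(d,p)//B3LYP-D3(BJ)/def2-SVP in the gas phase. The overall change comes with a reaction energy that comes to -23.2 kcal/mol between the reactant and the product, each at its lowest located minimum, in electronic energy at ωB97X-D/6-311+G(d,p)//B3LYP-D3(BJ)/def2-SVP in the gas phase. From B3LYP-D3(BJ)/def2-SVP to ωB97X-D/6-311+G(d,p)//B3LYP-D3(BJ)/def2-SVP the barrier, counted from the reactant at its lowest located minimum, moves by 0.8 kcal/mol: the two values count as about the same; both barriers are in electronic energy in the gas phase.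

The second basis set completes the run of single points. There the step has a barrier that comes to 13.3 kcal/mol above the reactant at its lowest located minimum, in electronic energy at ωB97X-D/def2-TZVP//B3LYP-D3(BJ)/def2-SVP in the gas phase. Beside it stands a reaction energy that comes to -23.0 kcal/mol between the reactant and the product, each at its lowest located minimum, in electronic energy at ωB97X-D/def2-TZVP//B3LYP-D3(BJ)/def2-SVP in the gas phase. From B3LYP-D3(BJ)/def2-SVP to ωB97X-D/def2-TZVP//B3LYP-D3(BJ)/def2-SVP the barrier, counted from the reactant at its lowest located minimum, rises by 1.1 kcal/mol; both barriers are in electronic energy in the gas phase.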